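Which bonds have to be made, and which double bonds have to be given up, in `[CH2:5]=[S+:4][O-:2].C[C:7](C)=[CH:9]C(F)(F)F>>C[C:7]1(C)[O:2][S:4][CH2:5][C@@H:9]1C(F)(F)F`? Take the new bonds: C5-C9 forms and O2-C7 forms, and each of these two joins one partner to the other. Now the double bonds: C5-S4 drops to a single bond, and C9-C7 drops to a single bond. What about S4-O2? It is drawn as a single bond on both sides of the arrow.

Let us read the partners one at a time. One of them, `[CH2:5]=[S+:4][O-:2]`, is a chain of three heavy atoms. C5 is a methylene end, S4 stands in the middle and bears the formal positive charge, and O2 is the other end and bears the formal negative charge. Both ends of that chain take up a new bond. The other partner, `C[C:7](C)=[CH:9]C(F)(F)F`, is an alkene. C7 carries two methyl groups, and C9 carries one hydrogen and the trifluoromethyl group.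

Which end of the chain meets which end of the alkene? As drawn, C5 meets C9 and O2 meets C7. The oxygen therefore ends up on the carbon with the two methyl groups, and the methylene carbon ends up on the carbon with the trifluoromethyl group.

And the product? It is `C[C:7]1(C)[O:2][S:4][CH2:5][C@@H:9]1C(F)(F)F`, a ring of five atoms, running C7, O2, S4, C5, C9 and back to C7. The formal charges are gone from the drawing. S4 now has two single bonds, one to O2 and one to C5, and C9 is a stereocentre that keeps its hydrogen and its trifluoromethyl group. At the saddle point the reacting atoms form a ring of five atoms, and the transition state is exo.

How high is the barrier to get there? Energies are electronic, at B3LYP-D3(BJ)/def2-SVP; the barrier is counted from the complex of the two partners; each number in a solvent rests on single points at the gas-phase geometries and is set against the gas phase; 0.5 kcal/mol or less counts as about the same. The calculation gives this step a barrier of 15.7 kcal/mol in the gas phase. For acetonitrile, the conductor-like model leaves the barrier unchanged to the tenth of a kcal/mol; SMD lowers it by 1.2 kcal/mol: the first counts as about the same as in the gas phase. For toluene, the conductor-like model leaves the barrier unchanged to the tenth of a kcal/mol; SMD lowers it by 1.0 kcal/mol: the first counts as about the same as in the gas phase. In the conductor-like model the barrier comes out about the same in acetonitrile and in toluene: 0.0 kcal/mol apart. The charges are IAO charges. The labelled atoms are C5, S4 and O2 of the three-atom chain and C7 and C9 of the alkene; C5-C9 and O2-C7 form at them, and C5-S4 and C9-C7 each drop to a single bond. At the transition state the labelled atoms bear 0.34 e less charge, signs aside, than at the reactant end of the path. Take 100 steps computed alike whose labelled atoms bear over 0.10 e less charge, signs aside, at the transition state: acetonitrile in the conductor-like model lowers the barrier in 30 of them, leaves it about the same in 35 and raises it in 35; this step is among the 35 with about the same barrier; in SMD acetonitrile lowers this step's barrier. A basis as small as def2-SVP describes oxidised sulfur poorly. With the geometries unchanged, a better level, ωB97M-V/def2-TZVP, gives this step a gas-phase barrier of 22.9 kcal/mol.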